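Which bonds are made and which are changed in the step `c1ccc(O[C:7](=[CH2:6])[N-:9][N+:2]#[C:1]c2ccccc2)cc1>>c1ccc(O[C:7]2=[N:9][N:2]=[C:1](c3ccccc3)[CH2:6]2)cc1`, and how high is its barrier?

The step drawn here, read from left to right, is a 1,5-electrocyclisation of an N-vinyl nitrile imine.

The one bond to be made is C1-C6, between the two ends of an open chain. No bond has to be broken outright, but three bonds change their order. C1-N2 is drawn as a triple bond in the reactant and as a double bond in the product. C7-C6 drops to a single bond. N9-C7 rises to a double bond.

Now look at what each of these atoms carries in the reactant. C6 is a terminal methylene end with two hydrogens, doubly bonded to C7. C7 bears the phenoxy group through its oxygen, and it is also bonded to N9. N9 carries a formal negative charge and is singly bonded to N2, which carries a formal positive charge. N2 is joined by the triple bond to C1, and C1 bears the phenyl group. The chain therefore runs C6, C7, N9, N2, C1, with a phenyl group at one end, and the molecule is neutral overall, its two charges standing on neighbouring nitrogens.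

What is new in the product is a five-membered ring of C1, N2, N9, C7 and C6, with no formal charge on either nitrogen. The methylene carbon C6 now stands in that ring between C1 and C7, still bearing its two hydrogens.

Geometries from B3LYP-D3(BJ)/def2-SVP; on them electronic energies in the gas phase, barriers from the reactant at its lowest located minimum. Between M06-2X/def2-TZVP and ωB97M-V/def2-TZVP this step's barrier moves by -4.3 kcal/mol: from 19.6 kcal/mol to 15.3 kcal/mol. Among the 100 steps of its class computed alike the median move is -4.1 kcal/mol; between -5.1 kcal/mol and -3.7 kcal/mol lie eight of ten: this step lies inside that span. In eight of ten or more of these steps the class's median, added to the barrier at M06-2X/def2-TZVP, gave the barrier at ωB97M-V/def2-TZVP to within 1.0 kcal/mol: on a next step of the class computed alike allow for that much. For this step too the sum came within the allowance: 15.5 kcal/mol, 0.2 kcal/mol from its barrier at ωB97M-V/def2-TZVP; taken as it is, the barrier at M06-2X/def2-TZVP misses that at ωB97M-V/def2-TZVP by 4.3 kcal/mol; this step is one of the 100 steps counted.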